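`C[C@@H:4]([O:3][CH:8]=[CH2:2])[C:7]#[C:1]c1ccccc1`

C4 carries a methyl group and is bonded to O3 and to C7. C1, at the far end of the triple bond, carries the phenyl ring. O3 leads on to the vinyl unit, with C8 next to the oxygen and C2 as its methylene end. The drawn structures of `C[C@@H:4]([O:3][CH:8]=[CH2:2])[C:7]#[C:1]c1ccccc1>>C[CH:4]=[C:7]=[C:1](c1ccccc1)[CH2:2][CH:8]=[O:3]` fix what must change: the new bond C2-C1 forms and O3-C4 breaks. C8-O3 rises to a double bond, C4-C7 rises to a double bond, and C2-C8 drops to a single bond. C7-C1, drawn triple in the reactant, is drawn double in the product, which holds an allene and an aldehyde. At the transition state the reacting atoms form a ring of six.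

How much should this reorganisation cost? The forecaster judged that a shift through an alkyne should cost somewhat more than the same shift through an alkene. It reasoned that the alkyne would be hard to bend toward the cyclic geometry. It expected the phenyl group to trim the barrier by delocalizing charge at C1. For the overall balance, the forecaster reasoned that trading a carbon-oxygen single bond and an alkyne pi bond for an aldehyde carbon-oxygen double bond and a carbon-carbon single bond should pay strongly. The allene should give back some of that gain, and conjugation with the phenyl group should recover a little.

Before any number can be judged, one has to know what it is counted from and how. Barriers are counted from the reactant at its lowest located minimum; unless something else is named they are given in electronic energy, in the gas phase, at ωB97M-V/def2-TZVP//B3LYP-D3(BJ)/def2-SVP. How high, then, is the saddle point? The calculation arrives at a barrier of 33.6 kcal/mol in electronic energy above the reactant at its lowest located minimum at ωB97M-V/def2-TZVP//B3LYP-D3(BJ)/def2-SVP in the gas phase. The blind forecast of 28.0 kcal/mol for the barrier in electronic energy above the reactant at its lowest located minimum at ωB97M-V/def2-TZVP//B3LYP-D3(BJ)/def2-SVP in the gas phase lies 5.6 kcal/mol under the calculated value.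

And what does the whole step release? For that question the computed value is a reaction energy of -18.1 kcal/mol in electronic energy between the separate, relaxed molecules of the two sides at ωB97M-V/def2-TZVP//B3LYP-D3(BJ)/def2-SVP in the gas phase. The blind forecast of -17.0 kcal/mol for the reaction energy in electronic energy between the separate, relaxed molecules of the two sides at ωB97M-V/def2-TZVP//B3LYP-D3(BJ)/def2-SVP in the gas phase lies 1.1 kcal/mol over the calculated value and counts as a hit.

Can the count of the barrier begin anywhere else? Tracing the path back from the saddle point leads to a minimum of its own, and from there the climb comes out as a barrier of 32.1 kcal/mol in electronic energy above the minimum at the reactant end of the path at ωB97M-V/def2-TZVP//B3LYP-D3(BJ)/def2-SVP in the gas phase.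

How much hangs on the method? With the saddle point and the minima on both sides kept as optimised at B3LYP-D3(BJ)/def2-SVP, the barrier in electronic energy above the reactant at its lowest located minimum in the gas phase comes to 27.9 kcal/mol at B3LYP-D3(BJ)/def2-SVP, 26.5 kcal/mol at B3LYP-D3(BJ)/def2-TZVP, 34.3 kcal/mol at M06-2X/6-311+G(d,p), 30.6 kcal/mol at PBE0-D3(BJ)/def2-SVP and 33.6 kcal/mol at ωB97M-V/def2-TZVP. Each of these can be set against the level of the geometry itself. In electronic energy in the gas phase, the change from B3LYP-D3(BJ)/def2-SVP to B3LYP-D3(BJ)/def2-TZVP//B3LYP-D3(BJ)/def2-SVP lowers the barrier, counted from the reactant at its lowest located minimum, by 1.5 kcal/mol. In electronic energy in the gas phase, the change from B3LYP-D3(BJ)/def2-SVP to PBE0-D3(BJ)/def2-SVP//B3LYP-D3(BJ)/def2-SVP raises the barrier, counted from the reactant at its lowest located minimum, by 2.7 kcal/mol. In electronic energy in the gas phase, the change from B3LYP-D3(BJ)/def2-SVP to M06-2X/6-311+G(d,p)//B3LYP-D3(BJ)/def2-SVP raises the barrier, counted from the reactant at its lowest located minimum, by 6.4 kcal/mol.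

One question remains, that of the surroundings, put with two continuum models for each of two solvents. Going from the gas phase to a conductor-like polarizable continuum model of acetonitrile at B3LYP-D3(BJ)/def2-SVP, in electronic energy, moves the barrier, counted from the reactant at its lowest located minimum, by 0.4 kcal/mol, which counts as about the same, and going from the gas phase to the SMD (solvation model based on density) continuum model of acetonitrile at B3LYP-D3(BJ)/def2-SVP, in electronic energy, moves the barrier, counted from the reactant at its lowest located minimum, by 0.1 kcal/mol, which counts as about the same. Going from the gas phase to a conductor-like polarizable continuum model of toluene at B3LYP-D3(BJ)/def2-SVP, in electronic energy, moves the barrier, counted from the reactant at its lowest located minimum, by 0.2 kcal/mol, which counts as about the same, and going from the gas phase to the SMD (solvation model based on density) continuum model of toluene at B3LYP-D3(BJ)/def2-SVP, in electronic energy, moves the barrier, counted from the reactant at its lowest located minimum, by 0.2 kcal/mol, which counts as about the same.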